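`C=C(C[CH:6]=[CH2:9])[CH:7]([OH:5])[OH:4]>>C=C(C[CH:6]([OH:5])[CH3:9])[CH:7]=[O:4]`

Four bonds change hands here: C9-H4 forms, C6-O5 forms, O4-H4 breaks and C7-O5 breaks. The starting molecule carries two hydroxyl groups on one carbon, next to a methylene-substituted carbon that also bears an allyl group. The product is an unsaturated aldehyde with a secondary alcohol in the side chain. The reacting atoms form a ring of six atoms at the transition state.

Bond by bond, the Wiberg order (IAO basis, at B3LYP-D3(BJ)/def2-SVP) at the reactant end of the path, then at the transition state, then at the product end: C9-H4 0.02, 0.55, 0.96; C6-O5 0.00, 0.43, 0.96; O4-H4 0.84, 0.32, 0.00; C7-O5 0.96, 0.69, 0.01; C7-O4 0.98, 1.27, 1.88; C6-C9 1.95, 1.28, 1.01.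

O4-H4 is the bond of the hydroxyl group that ends up as the aldehyde oxygen, and C7-O5 ties the other hydroxyl group to the same carbon. In the calculation, among the bonds that form or break the one furthest along at the transition state is O4-H4, which breaks, at 62% of its change in bond order; the one least far along is C7-O5, which breaks, at 28%.

The synchronicity at the transition state is 0.84: it is counted only over the bonds that form or break (C9-H4, C6-O5, O4-H4 and C7-O5), not over those that only change their order, and 1 would mean that all of them have gone through the same share of their change in bond order.

Again reactant end, transition state, product end of the path: the named atoms' IAO charges, at B3LYP-D3(BJ)/def2-SVP, in e: H4 0.34, 0.25, 0.14; O4 -0.54, -0.58, -0.39; C7 0.28, 0.27, 0.25; O5 -0.55, -0.49, -0.54; C6 -0.12, 0.11, 0.12; C9 -0.31, -0.48, -0.40.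

C9 is the terminal methylene carbon of the allyl group, the atom that picks up H4 and becomes the methyl group of the product. For this end of the alkene, the largest shift toward negative charge among the named atoms on the way to the transition state is C9's: 0.17 e.

C6 is its neighbour, the inner alkene carbon, joined to the chain methylene group and receiving the hydroxyl oxygen O5. On this carbon the computed picture is that the largest shift toward positive charge among the named atoms on the way to the transition state is C6's: 0.23 e.

The Wiberg orders of an atom's own changing bonds, summed at the reactant end of the path, then at the transition state, then at the product end: C9 (C9-H4 and C6-C9): 1.97, 1.83, 1.97, with its lowest value at the transition state; C6 (C6-O5 and C6-C9): 1.95, 1.71, 1.97, with its lowest value at the transition state.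

Moving the hydroxyl group and the hydrogen across to the allyl double bond costs a 56.5 kcal/mol barrier in electronic energy above the minimum at the reactant end of the path at ωB97M-V/def2-TZVP//B3LYP-D3(BJ)/def2-SVP in the gas phase.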